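`CC[N+:8](=[CH2:6])[O-:5].FC(F)(F)[C:1]#[CH:3]`

Let us put the bonds on the board. C6-C1 forms and O5-C3 forms; those are the two new bonds. Nothing breaks outright as drawn. C6-N8 drops to a single bond, and C1-C3 goes from the triple bond of the alkyne to the double bond of the ring.

Now the molecules. The first partner is `CC[N+:8](=[CH2:6])[O-:5]`: N8 carries the formal positive charge, an ethyl group and the methylene end C6, and O5 carries the formal negative charge. The second partner is `FC(F)(F)[C:1]#[CH:3]`: C1 holds the trifluoromethyl group, C3 is the end of the alkyne with the hydrogen. The product is `CC[N:8]1[CH2:6][C:1](C(F)(F)F)=[CH:3][O:5]1`, a ring of five atoms in which we can walk round from N8 to C6, C1, C3, O5 and back to N8. So the methylene carbon joins the substituted alkyne carbon, and the oxygen joins the other one. At the transition state the reacting atoms form a ring of five atoms as well.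

What do we want to know? Where on the path does the transition state lie? How long are the two new bonds there, and has one of them come further than the other? Do the bond changes come in one go or in separate episodes? And how high is the climb?

We need our conventions on the board. For the bonds, by bond order is meant the Wiberg bond order in the IAO basis, by charge the IAO charge. For the energies, the level is B3LYP-D3(BJ)/def2-SVP in the gas phase and the energies are given in electronic energy, unless something else is named; a barrier is counted from the complex of the two partners.

We walk from the reactant end and stop at the top, with our eyes on the two gaps, carbon to carbon and oxygen to carbon. The computed path says that 41% into the stretch of the path in which the bonds change, the electronic energy at B3LYP-D3(BJ)/def2-SVP in the gas phase stands at 10.0 kcal/mol above the complex of the two partners; C6-C1 is 2.22 Å long (bond order 0.31), O5-C3 is 2.07 Å long (0.34). As for its location, the transition state lies at 41% of the stretch of the path in which the bonds change, and judged by how far the bond changes have come, the transition state is early.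

Which of the two new bonds has come further there? In the calculation, C6-C1 and O5-C3 are about equally far along at the transition state. Where does each of them pass its midpoint? We find that C6-C1 is half changed at 55% of the stretch of the path in which the bonds change, and O5-C3 is half changed at 58% of that stretch. And the shape of the whole event: along the path the bonds change in one stage.

The climb, then. The path's own top corresponds to a barrier in electronic energy above the complex of the two partners at B3LYP-D3(BJ)/def2-SVP in the gas phase that comes to 10.0 kcal/mol. Single points on the same geometries yield a barrier in electronic energy above the complex of the two partners at ωB97M-V/def2-TZVP//B3LYP-D3(BJ)/def2-SVP in the gas phase that comes to 12.9 kcal/mol.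

What is left is the product end. There we look again at the same two distances, now as ring bonds, and at where the energy stands once the ring is closed: 98% into the stretch of the path in which the bonds change, the electronic energy at B3LYP-D3(BJ)/def2-SVP in the gas phase stands at 36.3 kcal/mol below the complex of the two partners; C6-C1 is 1.57 Å long (bond order 0.95), O5-C3 is 1.42 Å long (1.04).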